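Student: Which bonds have to be made and broken in `CN[C:6](=O)[C:3](C)(O)[C-:7]=[NH2+:1]>>CN[C:6](=O)/[C:7]([NH2:1])=[C:3](\C)O`?

Tutor: The bond to make is C6-C7, and the bond to break is C6-C3. This step is classed by the bonds that change in it: a carbon-carbon bond forms, a carbon-carbon bond breaks, a carbon-carbon single bond becomes a double bond and a carbon-nitrogen double bond becomes a single bond; the other members are steps that start from one molecule, taken from a public data set and computed anew, that share this pattern. The sorting looks at the changing bonds and at which of them share an atom, at nothing beyond in the molecule; the members hold up to 9 non-hydrogen atoms.

Let us read the drawing. The reactant is an open chain, neutral overall, and it carries two formal charges on neighbouring atoms: a negative one on C7 and a positive one on N1. Those two atoms are joined by a double bond. N1 bears two hydrogens. C7 bears no hydrogen, and its one further neighbour is C3. C3 is a saturated carbon with four neighbours: a methyl group, a hydroxyl group, C7 and C6. C6 is the carbonyl carbon of a methylamide group, holding its oxygen and its methylated nitrogen. At the saddle point C3, C6 and C7 form a ring of three atoms, and N1 lies outside it. C7-N1 drops to a single bond, and C7-C3 rises to a double bond. The product is uncharged, and its new carbon-carbon double bond has C6 and an amino group on C7, and the methyl and hydroxyl groups on C3.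

The two barriers told here count from the minimum at the reactant end of the path; in this class one molecule passes through the saddle point; all at B3LYP-D3(BJ)/def2-SVP in the gas phase, the geometries and harmonic frequencies too. The zero-point energy is the vibrational energy left at absolute zero; the saddle point's share less the starting point's is added to the electronic barrier. For this step the calculation gives 22.7 kcal/mol in electronic energy and 21.4 kcal/mol with zero-point energy: its correction is -1.3 kcal/mol. Over 114 counted steps of the class: a median correction of -1.7 kcal/mol, -2.2 kcal/mol to -1.3 kcal/mol for four in five; this step's correction lies at the upper end of that range. With 1.7 kcal/mol taken off, the electronic barrier met the barrier with zero-point energy within 0.5 kcal/mol in at least four of five counted steps; the same serves for a further step of the class. Checked on this step itself: 21.0 kcal/mol from the rule, 21.4 kcal/mol from the calculation, a distance of 0.4 kcal/mol, inside the margin.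

How often such an estimate holds was counted on some computed cases of the class; for further cases it may hold less often.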